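`COC(=O)[C:5]#[N+:8][N-:9]C.COC[C:4]#[N:3]`

Two new bonds have to be made here, C5-N3 and N9-C4, in `COC(=O)[C:5]#[N+:8][N-:9]C.COC[C:4]#[N:3]>>COC[c:4]1[n:9](C)[n:8][c:5](C(=O)OC)[n:3]1`. As drawn, from left to right, this step is a 1,3-dipolar cycloaddition of a nitrile imine to a nitrile. Reading the drawing the way I read any scheme, I see C5 carrying the ester group and tied by a triple bond to N8, which bears the positive charge. Its neighbour N9 bears the negative charge and the methyl group. On the other partner, C4 carries the methoxymethyl group and is tied by a triple bond to N3. With C5-N3 and N9-C4 formed, a five-membered ring closes, made of C4, N9, N8, C5 and N3, and the product has no formal charges left.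

How high is the saddle point on the way there? And when someone quotes "the barrier" for this step, which number do they mean, and how far apart do the candidates lie?

Unless something else is named, an energy here is an electronic energy at ωB97M-V/def2-TZVP on geometries from B3LYP-D3(BJ)/def2-SVP in the gas phase, and a barrier is counted from the separated molecules. On those terms the step needs a 7.9 kcal/mol barrier in electronic energy above the separated molecules at ωB97M-V/def2-TZVP//B3LYP-D3(BJ)/def2-SVP in the gas phase. That bare electronic figure is the starting point, and the other kinds of energy come in turn.

Zero-point energy comes in next, giving an 8.4 kcal/mol barrier in electronic energy with zero-point energy above the separated molecules at ωB97M-V/def2-TZVP//B3LYP-D3(BJ)/def2-SVP in the gas phase. Going from electronic energy to electronic energy with zero-point energy at B3LYP-D3(BJ)/def2-SVP in the gas phase moves the barrier, counted from the separated molecules, by 0.5 kcal/mol, which counts as about the same. Enthalpy is the next kind, with an 8.2 kcal/mol barrier in enthalpy above the separated molecules at ωB97M-V/def2-TZVP//B3LYP-D3(BJ)/def2-SVP in the gas phase. Going from electronic energy to enthalpy at B3LYP-D3(BJ)/def2-SVP in the gas phase moves the barrier, counted from the separated molecules, by 0.3 kcal/mol, which counts as about the same.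

The free energy of activation is the free-energy difference between the transition state and the separated reactants at a given temperature and standard state, the quantity that goes into a rate. The plain harmonic treatment gives a 20.5 kcal/mol barrier in free energy (harmonic, 1 atm) above the separated molecules at ωB97M-V/def2-TZVP//B3LYP-D3(BJ)/def2-SVP in the gas phase. Going from electronic energy to free energy (harmonic, 1 atm) at B3LYP-D3(BJ)/def2-SVP in the gas phase raises the barrier, counted from the separated molecules, by 12.6 kcal/mol. Handling the low modes differently gives a 21.4 kcal/mol barrier in free energy (low modes after Grimme, 1 atm) above the separated molecules at ωB97M-V/def2-TZVP//B3LYP-D3(BJ)/def2-SVP in the gas phase. Going from electronic energy to free energy (low modes after Grimme, 1 atm) at B3LYP-D3(BJ)/def2-SVP in the gas phase raises the barrier, counted from the separated molecules, by 13.5 kcal/mol.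

The standard state is the remaining choice. With it switched, the harmonic treatment gives an 18.6 kcal/mol barrier in free energy (harmonic, 1 M) above the separated molecules at ωB97M-V/def2-TZVP//B3LYP-D3(BJ)/def2-SVP in the gas phase. Going from electronic energy to free energy (harmonic, 1 M) at B3LYP-D3(BJ)/def2-SVP in the gas phase raises the barrier, counted from the separated molecules, by 10.7 kcal/mol. The low-mode treatment gives a 19.5 kcal/mol barrier in free energy (low modes after Grimme, 1 M) above the separated molecules at ωB97M-V/def2-TZVP//B3LYP-D3(BJ)/def2-SVP in the gas phase. Going from electronic energy to free energy (low modes after Grimme, 1 M) at B3LYP-D3(BJ)/def2-SVP in the gas phase raises the barrier, counted from the separated molecules, by 11.6 kcal/mol.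

Now hold the geometries fixed and swap the method. The barrier in electronic energy above the separated molecules in the gas phase, always with the saddle point and the minima on both sides as optimised at B3LYP-D3(BJ)/def2-SVP, comes to 3.2 kcal/mol at B3LYP-D3(BJ)/def2-SVP, 2.8 kcal/mol at PBE0-D3(BJ)/def2-SVP, 6.0 kcal/mol at PBE0-D3(BJ)/def2-TZVP, 8.4 kcal/mol at ωB97X-D/6-311+G(d,p) and 7.9 kcal/mol at ωB97M-V/def2-TZVP. Set against the geometry's own level, going from B3LYP-D3(BJ)/def2-SVP to PBE0-D3(BJ)/def2-SVP//B3LYP-D3(BJ)/def2-SVP, in electronic energy in the gas phase, moves the barrier, counted from the separated molecules, by 0.4 kcal/mol, which counts as about the same. Next, going from B3LYP-D3(BJ)/def2-SVP to PBE0-D3(BJ)/def2-TZVP//B3LYP-D3(BJ)/def2-SVP, in electronic energy in the gas phase, raises the barrier, counted from the separated molecules, by 2.8 kcal/mol. Then, going from B3LYP-D3(BJ)/def2-SVP to ωB97X-D/6-311+G(d,p)//B3LYP-D3(BJ)/def2-SVP, in electronic energy in the gas phase, raises the barrier, counted from the separated molecules, by 5.2 kcal/mol.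

The medium is the last thing to vary. Going from the gas phase to a conductor-like polarizable continuum model of acetonitrile at B3LYP-D3(BJ)/def2-SVP, in electronic energy, raises the barrier, counted from the separated molecules, by 3.1 kcal/mol, and going from the gas phase to the SMD (solvation model based on density) continuum model of acetonitrile at B3LYP-D3(BJ)/def2-SVP, in electronic energy, raises the barrier, counted from the separated molecules, by 2.9 kcal/mol. Next, going from the gas phase to a conductor-like polarizable continuum model of toluene at B3LYP-D3(BJ)/def2-SVP, in electronic energy, raises the barrier, counted from the separated molecules, by 1.8 kcal/mol, and going from the gas phase to the SMD (solvation model based on density) continuum model of toluene at B3LYP-D3(BJ)/def2-SVP, in electronic energy, raises the barrier, counted from the separated molecules, by 1.3 kcal/mol.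

Where does the step lead? The step shows a -73.4 kcal/mol reaction energy in electronic energy between the minima at the two ends of the path at B3LYP-D3(BJ)/def2-SVP in the gas phase. The step also shows a -77.5 kcal/mol reaction energy in electronic energy between the minima at the two ends of the path at ωB97M-V/def2-TZVP//B3LYP-D3(BJ)/def2-SVP in the gas phase.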